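`CO[C:7]1=[CH:6][CH2:5][S:8](=O)(=O)[CH2:3][CH:9]=[CH:10]1>>CO/[C:7]([CH:6]=[CH2:5])=[CH:10]/[CH:9]=[CH2:3].O=[S:8]=O`

`N#C[C:7]1=[CH:6][CH2:5][S:8](=O)(=O)[CH2:3][CH:9]=[CH:10]1>>N#C/[C:7]([CH:6]=[CH2:5])=[CH:10]/[CH:9]=[CH2:3].O=[S:8]=O`

Each of the two reactions drawn here, read from left to right, is a cheletropic loss of sulfur dioxide from a 2,7-dihydrothiepine 1,1-dioxide to a hexa-1,3,5-triene whose middle double bond is cis along the chain.

The one change between the two structures is the group on C7: the methoxy member carries a methoxy group there, the cyano member a cyano group. The rest of the two drawings is identical. Each starting molecule is a seven-membered ring of six carbons and one sulfur, with two oxygens on the sulfur. Going round the ring, S8 is bonded to the methylene carbon C5, then comes C6, double-bonded to C7, then C10, double-bonded to C9, and then the methylene carbon C3, which is bonded to S8. In both members C5-S8 and C3-S8 break, and the sulfur leaves with its two oxygens. No new bond forms between atoms that were apart. C5-C6, C7-C10 and C9-C3 each rise to a double bond, and C6-C7 and C10-C9 each drop to a single bond. The changed group sits on neither carbon bonded to sulfur: C6 stands between C7 and C5, and C10 and C9 stand between C7 and C3. The products are sulfur dioxide and an open triene, its chain running C3, C9, C10, C7, C6, C5, with the methoxy or cyano group still on C7.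

The geometries come from the gas phase for both media; every barrier below is an electronic energy at B3LYP-D3(BJ)/def2-SVP; a barrier means, for both members, the height above the reactant at its lowest located minimum; no lower barrier is named where the two lie within 1.0 kcal/mol.

The barriers in the gas phase are 19.6 kcal/mol for the methoxy member and 20.1 kcal/mol for the cyano member; the gap, 0.5 kcal/mol, is too close to call.

For the methoxy member the barrier in a conductor-like polarizable continuum model of toluene is 19.7 kcal/mol, for the cyano member it is 21.0 kcal/mol; the methoxy member's is the lower by 1.3 kcal/mol.

The change from the gas phase to the conductor-like model of toluene moves the methoxy member's barrier by +0.1 kcal/mol and the cyano member's by +0.9 kcal/mol; the gap, the cyano member's barrier less the methoxy member's, goes from +0.5 kcal/mol to +1.3 kcal/mol: a move of 0.8 kcal/mol.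

With 128 pairs of 92 reactions of this class counted, a barrier's move has a median size of 0.7 kcal/mol, a gap's move one of 0.1 kcal/mol, and eight of ten gaps move by no more than 0.3 kcal/mol; 67 of the pairs have a gap that is called in the gas phase: in the conductor-like model of toluene the order is kept in 61 of these, turned round in none and too close to call in 6; this pair is among those counted.

When a further pair of the class is taken up, the gap in the conductor-like model of toluene is usually found within 0.3 kcal/mol of the gap in the gas phase; against a gap's 0.1 kcal/mol, a barrier's own median move is 0.7 kcal/mol: twice as much or more; these numbers are on the change of medium alone, not on how true the continuum model is.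

The gap of this pair moves by 0.8 kcal/mol, which lies beyond the 0.3 kcal/mol that covers eight cases of ten; the order of the two is too close to call in the gas phase and called in the conductor-like model of toluene, with the methoxy member the lower.

How often such an estimate holds was counted on some computed cases of the class; for further cases it may hold less often.

Outside that comparison, on the same geometries, the more reliable ωB97M-V/def2-TZVP gives gas-phase barriers of 37.1 kcal/mol for the methoxy member and 36.9 kcal/mol for the cyano member.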